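`Cl[c:6]1o[cH:8][cH:3][cH:1]1.C1COC([CH:4]=[O:2])O1`

What happens to this cycloaddition when the group on C4 of the aldehyde is changed from 1,3-dioxolan-2-yl to acetoxymethyl?

Start with the drawing, before any energy: `Cl[c:6]1o[cH:8][cH:3][cH:1]1.C1COC([CH:4]=[O:2])O1>>Cl[C@:6]12O[C@H:8]([CH:3]=[CH:1]1)[C@@H:4](C1OCCO1)[O:2]2`. The furan `Cl[c:6]1[cH:1][cH:3][cH:8]o1` carries its chlorine on C6, and the ring oxygen joins C6 to C8. The aldehyde `[O:2]=[CH:4]C1OCCO1` brings in C4 and O2. Two bonds form, C8-C4 and C6-O2, and the new ring closes through C6, C1, C3, C8, C4 and O2. C4-O2 drops to a single bond, as do C8-C3 and C1-C6, while C3-C1 rises to a double bond. The other member pairs the same furan with the aldehyde `CC(=O)OC[CH:4]=[O:2]`. The furan half is identical in both, and the change stands directly on C4, an atom that gains a bond. In the 1,3-dioxolan-2-yl member, C4 is bonded to a ring carbon that carries two oxygens. In the acetoxymethyl member, C4 is bonded to a methylene carbon, and the ester oxygen sits on that methylene.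

What might a chemist say from these drawings alone? The forecaster reasoned that the two oxygens next to the carbonyl carbon would pull electron density out of it through the sigma framework. The forecaster reasoned that the ester oxygen of the other member would pull only weakly from behind its methylene group. A carbonyl made electron-poor in this way should meet the electron-rich furan over a lower barrier. The forecaster expected the 1,3-dioxolan-2-yl member to have the lower barrier, and it guessed a figure for the gap.

Unless the sentence names something else, read every energy as electronic energy at ωB97M-V/def2-TZVP on geometries from B3LYP-D3(BJ)/def2-SVP in the gas phase and every barrier as measured from the separated molecules. Each member's transition state is the exo one; the endo paths are not compared here. The blind forecast that the 1,3-dioxolan-2-yl member would have the lower barrier holds: the barrier in electronic energy above the separated molecules at ωB97M-V/def2-TZVP//B3LYP-D3(BJ)/def2-SVP in the gas phase for the acetoxymethyl member, 22.2 kcal/mol, is higher than that for the 1,3-dioxolan-2-yl member, 19.7 kcal/mol. As for the size of the gap, the blind forecast of 1.5 kcal/mol for the gap by which the 1,3-dioxolan-2-yl member would lie below the other, both barriers taken in electronic energy above the separated molecules at ωB97M-V/def2-TZVP//B3LYP-D3(BJ)/def2-SVP in the gas phase, came out 1.0 kcal/mol too small, which counts as a hit. For the swap at C4, the barrier in electronic energy above the separated molecules at ωB97M-V/def2-TZVP//B3LYP-D3(BJ)/def2-SVP in the gas phase of the 1,3-dioxolan-2-yl member lies 2.5 kcal/mol below that of the acetoxymethyl member.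

Now look inside the two transition states, beginning with the bond that forms at the changed carbon and then its partner. The bond orders are of Wiberg's kind, in the IAO basis and the charges are IAO charges, at B3LYP-D3(BJ)/def2-SVP. Distances and charges come together here: the two members are about the same in the C8-C4 distance, the C6-O2 distance, the charge on C8, the charge on C6, the charge on C4 and the charge on O2, all at the transition state. Within each member the two new bonds can be set side by side: at the transition state of the acetoxymethyl member, C8-C4 is further along than C6-O2, and at the transition state of the 1,3-dioxolan-2-yl member, C6-O2 is less advanced than C8-C4. Along the path, the transition state is central in both members.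

The step ends at the bridged products `Cl[C@@]12C=C[C@@H](O1)[C@@H](C1OCCO1)O2` and `CC(=O)OC[C@@H]1O[C@@]2(Cl)C=C[C@@H]1O2`, and the reaction energy in electronic energy between the separate, relaxed molecules of the two sides at ωB97M-V/def2-TZVP//B3LYP-D3(BJ)/def2-SVP in the gas phase for the 1,3-dioxolan-2-yl member, -4.6 kcal/mol, is lower than that for the acetoxymethyl member, -3.4 kcal/mol. The method that supplied the geometries has its own pair of barriers: the barrier in electronic energy above the separated molecules at B3LYP-D3(BJ)/def2-SVP in the gas phase for the 1,3-dioxolan-2-yl member, 17.4 kcal/mol, is lower than that for the acetoxymethyl member, 20.2 kcal/mol.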